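The question: what happens to the bonds along the path of `FC(F)(F)[C:4]([CH2:5][CH2:8][C:2](F)=[CH2:9])=[CH2:3]>>FC(F)(F)[C:4](=[CH2:5])[CH2:3][CH2:9][C:2](F)=[CH2:8]`, from the reactant end to the product end, and what does that path cost?

C4 carries the trifluoromethyl group, and C2 carries a fluorine atom. C4 is double-bonded to C3 and single-bonded to C5, while C2 is double-bonded to C9 and single-bonded to C8. C5 and C8 are methylene carbons joined to each other, and C3 and C9 are the methylene ends of the two double bonds. The substituents therefore sit on the inner carbons of the two double bonds. Comparing the two sides as drawn, C8-C5 breaks and C9-C3 forms as a new bond. C2-C8 rises to a double bond and C4-C5 rises to a double bond, while C9-C2 drops to a single bond and C4-C3 drops to a single bond. The reacting atoms form a ring of six atoms at the transition state, in a chair.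

As drawn, from left to right, this step is a Cope rearrangement.

The molecules on the two sides of this step are the same, though atoms have changed places: the step is degenerate.

The forecaster reasoned that fluorine on C2 and the trifluoromethyl group on C4 could modestly stabilise partial radical character on those carbons. It expected the barrier to fall a little below that of the parent hexadiene. The forecaster reasoned that identical ends should put the transition state at the centre of the path. It reasoned that the difference between the two substituents should offset the two bond changes only slightly. It expected the two bonds to change together, in one stage with no intermediate.

As the convention for the path, unless the sentence names something else, read every energy as electronic energy at B3LYP-D3(BJ)/def2-SVP in the gas phase and every barrier as measured from the minimum at the reactant end of the path. For the bonds, by bond order is meant the Wiberg bond order in the IAO basis, by charge the IAO charge.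

Watching C9-C3 and C8-C5, at 1% of the stretch of the path in which the bonds change, the electronic energy at B3LYP-D3(BJ)/def2-SVP in the gas phase is 10.1 kcal/mol above the minimum at the reactant end of the path, with C9-C3 at 2.59 Å (bond order 0.06), C8-C5 at 1.58 Å (0.94).

Do C9-C3 and C8-C5 change together or one after the other? The blind forecast that the two bonds would change together along the path does not hold: along the path C8-C5 lags behind C9-C3. In the calculation, C9-C3 is half changed at 42% of the stretch of the path in which the bonds change, and C8-C5 is half changed at 58% of that stretch.

Turning to how the path is built, the blind forecast that the path would run in one stage holds: the path runs in one stage.

How high is the barrier? The calculation gives a barrier that comes to 34.8 kcal/mol above the minimum at the reactant end of the path, in electronic energy at ωB97M-V/def2-TZVP//B3LYP-D3(BJ)/def2-SVP in the gas phase. Beside it stands a barrier that comes to 30.0 kcal/mol above the minimum at the reactant end of the path, in electronic energy at B3LYP-D3(BJ)/def2-SVP in the gas phase. The blind forecast of 30.0 kcal/mol for the barrier in electronic energy above the minimum at the reactant end of the path at B3LYP-D3(BJ)/def2-SVP in the gas phase came out exactly right, which counts as a hit.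

Where does the transition state lie? The transition state lies at 50% of the stretch of the path in which the bonds change. The blind forecast that the transition state would be central holds: the two forming and breaking bonds have made 50% of their change in bond order at the transition state, on average: by that measure (under 40% early, over 60% late) it is central; where it lies on the way, in per cent of the stretch, is another measure.

The atoms to read at the saddle point are again C9, C3, C8 and C5: at 50% of the stretch of the path in which the bonds change, the electronic energy at B3LYP-D3(BJ)/def2-SVP in the gas phase is 30.0 kcal/mol above the minimum at the reactant end of the path, with C9-C3 at 1.84 Å (bond order 0.63), C8-C5 at 1.84 Å (0.63).

The path goes on beyond the point at 50% of that stretch: the energy there is still 30.0 kcal/mol above the minimum at the product end of the path. The step has a 0.0 kcal/mol reaction energy between the minima at the two ends of the path, in electronic energy at B3LYP-D3(BJ)/def2-SVP in the gas phase.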